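All four paths start from the same two molecules: the diene `C[C:2]1=[CH:5][CH:6]=[CH:4]C1` and the alkene `O=C[C:1](F)=[CH2:3]`. What differs is how they line up. The diene is a five-membered ring with a methyl group on C2, and its two ends are C2 and C4. The alkene carries fluorine and a formyl group on C1, while C3 is a plain methylene end.

Two new bonds have to form, and there are two ways to pair the ends. In the ortho pairing, C2 joins C1 and C4 joins C3: `C[C:2]1=[CH:5][CH:6]=[CH:4]C1.O=C[C:1](F)=[CH2:3]>>C[C@@:2]12C[C@@H:4]([CH:6]=[CH:5]1)[CH2:3][C@:1]2(F)C=O`. In the meta pairing, C2 joins C3 and C4 joins C1: `C[C:2]1=[CH:5][CH:6]=[CH:4]C1.O=C[C:1](F)=[CH2:3]>>C[C@:2]12C[C@H:4]([CH:6]=[CH:5]1)[C@:1](F)(C=O)[CH2:3]2`. Whichever pairing is taken, C5-C6 rises to a double bond, C2-C5 drops to a single bond, C6-C4 drops to a single bond and C1-C3 drops to a single bond. Each pairing comes in two forms, exo and endo, with the same bonds and different names. That makes four products: `C[C@]12C=C[C@H](C1)C[C@]2(F)C=O` for exo ortho, `C[C@@]12C=C[C@@H](C1)[C@](F)(C=O)C2` for endo meta, `C[C@]12C=C[C@H](C1)[C@](F)(C=O)C2` for exo meta and `C[C@]12C=C[C@H](C1)C[C@@]2(F)C=O` for endo ortho. At the transition state the formyl group is s-cis to the C1-C3 double bond on all four paths, and the reacting atoms form a ring of six atoms.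

That leaves three things open. How far has each new bond come at each transition state? How high is each barrier? And how far apart do the four barriers lie?

A word on how bond change is counted here: the bond orders are of Wiberg's kind, in the IAO basis and the charges are IAO charges, at B3LYP-D3(BJ)/def2-SVP. Take the exo ortho path. C2-C1 has made 16% of its change in bond order at the transition state of the exo ortho path, and C4-C3 has made 51% of its change in bond order. The endo meta path pairs the ends the other way. C2-C3 has made 48% of its change in bond order at the transition state of the endo meta path, and C4-C1 has made 26% of its change in bond order. The exo meta path makes those same two bonds. C2-C3 has made 49% of its change in bond order at the transition state of the exo meta path, and C4-C1 has made 24% of its change in bond order. The endo ortho path returns to the bonds of the opening path. C2-C1 has made 17% of its change in bond order at the transition state of the endo ortho path, and C4-C3 has made 51% of its change in bond order.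

Now the heights of the four paths. Energies are given in electronic energy at ωB97M-V/def2-TZVP//B3LYP-D3(BJ)/def2-SVP in the gas phase, unless something else is named, and a barrier is counted from the separated molecules. In rising order of the barrier in electronic energy above the separated molecules at ωB97M-V/def2-TZVP//B3LYP-D3(BJ)/def2-SVP in the gas phase: the exo ortho path, 11.0 kcal/mol, and the exo meta path, 11.4 kcal/mol, and the endo ortho path, 11.5 kcal/mol, about the same; the endo meta path, 12.8 kcal/mol. How do the two exo paths stand to each other? The barrier in electronic energy above the separated molecules at ωB97M-V/def2-TZVP//B3LYP-D3(BJ)/def2-SVP in the gas phase of the exo meta path and that of the exo ortho path lie 0.4 kcal/mol apart, which counts as about the same. The exo ortho path and the exo meta path lie too close to name a winner. Now the two endo paths, each set beside exo ortho. The barrier in electronic energy above the separated molecules at ωB97M-V/def2-TZVP//B3LYP-D3(BJ)/def2-SVP in the gas phase of the endo ortho path and that of the exo ortho path lie 0.5 kcal/mol apart, which counts as about the same. For the remaining path, the barrier in electronic energy above the separated molecules at ωB97M-V/def2-TZVP//B3LYP-D3(BJ)/def2-SVP in the gas phase of the endo meta path lies 1.8 kcal/mol above that of the exo ortho path. The series as a whole covers a range of 1.8 kcal/mol between the lowest and the highest value of the barrier in electronic energy above the separated molecules at ωB97M-V/def2-TZVP//B3LYP-D3(BJ)/def2-SVP in the gas phase in the series.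

What sets the transition states apart? Which of the two new bonds has the lead in each pairing? In the ortho pairing, C4-C3 is further along than C2-C1 at the transition state of the exo ortho path, and at the transition state of the endo ortho path, C4-C3 is further along than C2-C1. In the meta pairing, at the transition state of the endo meta path, C4-C1 is less advanced than C2-C3, and at the transition state of the exo meta path, C4-C1 is less advanced than C2-C3. And where do the transition states stand between the starting molecules and the products? The transition state is early in all four paths.

Next, the charge on the two alkene carbons. The calculation finds C1 with a charge of 0.20 e at the transition state of the exo ortho path and C3 with a charge of -0.27 e. With the ends paired the other way, those atoms appear as C3 with a charge of -0.28 e at the transition state of the exo meta path and C1 with a charge of 0.21 e.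

Now the four products. In rising order of the reaction energy in electronic energy between the separate, relaxed molecules of the two sides at ωB97M-V/def2-TZVP//B3LYP-D3(BJ)/def2-SVP in the gas phase: the exo meta path, -32.5 kcal/mol, and the exo ortho path, -32.4 kcal/mol, and the endo meta path, -31.9 kcal/mol, and the endo ortho path, -31.9 kcal/mol, about the same.

The geometries came with barriers of their own. Here the calculation has a barrier of 3.0 kcal/mol in electronic energy above the separated molecules at B3LYP-D3(BJ)/def2-SVP in the gas phase on the exo ortho path. Next to it stands a barrier of 6.6 kcal/mol in electronic energy above the separated molecules at B3LYP-D3(BJ)/def2-SVP in the gas phase on the endo meta path. Then comes a barrier of 5.0 kcal/mol in electronic energy above the separated molecules at B3LYP-D3(BJ)/def2-SVP in the gas phase on the exo meta path. The fourth is a barrier of 3.8 kcal/mol in electronic energy above the separated molecules at B3LYP-D3(BJ)/def2-SVP in the gas phase on the endo ortho path.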